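I start with the drawn structures and ask which groups sit on the reacting atoms. The diene is `F/[CH:4]=[CH:7]/[CH:5]=[CH2:8]`. Its carbon chain runs C4, C7, C5, C8. A fluorine sits on C4. C8 is a plain methylene end. The other molecule is `CC(=O)/[CH:1]=[CH:2]/Cl`. C1 carries the acetyl group. C2 carries the chlorine. These two substituents stand on opposite sides of the double bond as drawn.

Now the product, `CC(=O)[C@H:1]1[C@H:4](F)[CH:7]=[CH:5][CH2:8][C@@H:2]1Cl`. It is a ring of six carbons as drawn. I go round it. C1 is joined to C4, and C8 is joined to C2. Neither link exists in the starting molecules. I commit to this: C8-C2 forms and C4-C1 forms. What happens to the old double bonds? C8-C5 drops to a single bond. C7-C4 drops to a single bond. C2-C1 drops to a single bond. C5-C7 rises to a double bond. That is the whole bookkeeping, and it leaves the fluorine, the acetyl group and the chlorine on three neighbouring ring carbons.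

At the saddle point the reacting atoms form a ring of six atoms. The diene is s-cis there, and the approach is exo. The geometries of the saddle point and of the minima on both sides were optimised at B3LYP-D3(BJ)/def2-SVP. All the other levels are single points on those structures.

What is open? How high is the barrier? By how much does its value differ when I change the level? I settle the convention before any energy: unless something else is named, an energy here is an electronic energy at B3LYP-D3(BJ)/def2-SVP in the gas phase, and a barrier is counted from the separated molecules.

I take the shifts in turn, always starting from the geometry's own level. I keep the name of the functional and change the rest: going from B3LYP-D3(BJ)/def2-SVP to B3LYP/6-31G(d)//B3LYP-D3(BJ)/def2-SVP, in electronic energy in the gas phase, raises the barrier, counted from the separated molecules, by 9.9 kcal/mol (this shift includes the effect of dropping the dispersion correction). Next I keep the basis set and the correction term and change the functional: going from B3LYP-D3(BJ)/def2-SVP to PBE0-D3(BJ)/def2-SVP//B3LYP-D3(BJ)/def2-SVP, in electronic energy in the gas phase, lowers the barrier, counted from the separated molecules, by 1.5 kcal/mol. Then I stay with that second functional and take its other basis set: going from B3LYP-D3(BJ)/def2-SVP to PBE0-D3(BJ)/def2-TZVP//B3LYP-D3(BJ)/def2-SVP, in electronic energy in the gas phase, raises the barrier, counted from the separated molecules, by 2.0 kcal/mol.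

Three shifts are noted. Now I want the barriers themselves, side by side. For this one saddle point, keeping the structures of the saddle point and of the minima on both sides as B3LYP-D3(BJ)/def2-SVP gave them, the barrier in electronic energy above the separated molecules in the gas phase is 9.6 kcal/mol at B3LYP-D3(BJ)/def2-SVP, 19.4 kcal/mol at B3LYP/6-31G(d), 8.0 kcal/mol at PBE0-D3(BJ)/def2-SVP and 11.5 kcal/mol at PBE0-D3(BJ)/def2-TZVP.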